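`C1CC([C@@H:3]2[CH:7]=[CH:8][CH2:6]2)C1>>C1CC(/[CH:3]=[CH:7]/[CH:8]=[CH2:6])C1`

`CC(C)(C)O[C@H:3]1[CH:7]=[CH:8][CH2:6]1>>CC(C)(C)O/[CH:3]=[CH:7]/[CH:8]=[CH2:6]`

As drawn, from left to right, either reaction is an electrocyclic ring opening of a cyclobutene.

Both reactions start from the same four-membered carbon ring, with C3, C7, C8 and C6 as its atoms: C7 and C8 are joined by the double bond, C6 is a methylene carbon, and C3 carries one hydrogen and the group. In the cyclobutyl member and in the tert-butoxy member alike, C3-C6 breaks. C3-C7 rises to a double bond, C8-C6 rises to a double bond, and C7-C8 drops to a single bond. The one change between the members is the group, and it sits directly on C3, one end of the breaking bond. In the cyclobutyl member it is a saturated four-membered carbon ring, bonded to C3 through one of its ring carbons. In the tert-butoxy member it is an oxygen bonded to C3, with a tert-butyl group on that oxygen. Each product is an open-chain diene with C6 as a methylene end, and the group stays on C3, trans to C8 across C3-C7.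

Both kinds of energy are computed on one set of geometries, optimised at B3LYP-D3(BJ)/def2-SVP, with the harmonic frequencies from there; both members' barriers are counted from the reactant at its lowest located minimum; at 1.0 kcal/mol or less a gap counts as too close to call; the level B3LYP-D3(BJ)/def2-SVP and the gas phase apply to every barrier here; 298.15 K and 1 atm, ideal gas, are the conditions of the free energies.

The cyclobutyl member's barrier stands at 33.1 kcal/mol and the tert-butoxy member's at 23.4 kcal/mol in electronic energy; between the two lies a gap of 9.7 kcal/mol, the tert-butoxy member being the lower.

The cyclobutyl member comes to a barrier of 30.6 kcal/mol in free energy, the tert-butoxy member to one of 21.6 kcal/mol, a gap of 9.0 kcal/mol with the tert-butoxy member as the lower.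

Going from electronic energy to free energy, the barrier of the cyclobutyl member moves by -2.5 kcal/mol, that of the tert-butoxy member by -1.8 kcal/mol: the gap (the tert-butoxy member's barrier less the cyclobutyl member's) goes from -9.7 kcal/mol to -9.0 kcal/mol and so moves by 0.7 kcal/mol.

Among 177 counted pairs that 120 reactions of the class form, a single barrier moves by a median of 1.7 kcal/mol, the gap of a pair by a median of 0.4 kcal/mol, signs left aside; eight of ten gaps stay within 0.7 kcal/mol; where the gap is called in electronic energy, in 110 pairs, the order holds in free energy in 100, turns in none and is too close to call in 10; this pair is among those counted.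

Should a further pair of this class come up, take the gap in electronic energy as the estimate of the gap in free energy, usually to within 0.7 kcal/mol; against a gap's 0.4 kcal/mol, a barrier's own median move is 1.7 kcal/mol: twice as much or more; the 0.7 kcal/mol comes from the spread of the gaps' moves and says nothing of the error of the harmonic treatment.

For this pair the gap's move is 0.7 kcal/mol: within the 0.7 kcal/mol that covers eight cases of ten; the order of the two holds, with the tert-butoxy member the lower in electronic energy as in free energy.

How often such an estimate holds was counted on some computed cases of the class; for further cases it may hold less often.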